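Question: what is the barrier for the loss of carbon dioxide from `O=[C:3]1[O:8][CH2:6][CH:9]=[CH:5][C@H:1]1c1ccccn1`, and how does the quoted number depend on what is counted?

The ring as drawn has six atoms: C1, C3, O8, C6, C9 and C5. C1 carries a pyridyl group and a hydrogen and is bonded to the carbonyl carbon C3. O8 links C3 to the methylene carbon C6, and C5 and C9 hold the ring's double bond. The products are `O=[C:3]=[O:8]` and the diene `[CH2:6]=[CH:9]/[CH:5]=[CH:1]\c1ccccn1`. C1-C3 and C6-O8 break. C1-C5 and C9-C6 each rise to a double bond, O8-C3 rises to a double bond, and C5-C9 drops to a single bond.

How high is the saddle point of this step? How does that figure move with the kind of energy? From which point is it counted?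

Energies are given in electronic energy at ωB97M-V/def2-TZVP//B3LYP-D3(BJ)/def2-SVP in the gas phase, unless something else is named, and a barrier is counted from the reactant at its lowest located minimum. In the calculation, the step has a barrier in electronic energy above the reactant at its lowest located minimum at ωB97M-V/def2-TZVP//B3LYP-D3(BJ)/def2-SVP in the gas phase that comes to 47.7 kcal/mol.

The other kinds of energy come in turn. Zero-point energy is the vibrational energy that a molecule keeps even in its lowest vibrational state. With this term, the step has a barrier in electronic energy with zero-point energy above the reactant at its lowest located minimum at ωB97M-V/def2-TZVP//B3LYP-D3(BJ)/def2-SVP in the gas phase that comes to 45.1 kcal/mol. For the thermal correction, going from electronic energy to enthalpy at B3LYP-D3(BJ)/def2-SVP in the gas phase lowers the barrier, counted from the reactant at its lowest located minimum, by 2.4 kcal/mol, which places the step at a barrier in enthalpy above the reactant at its lowest located minimum at ωB97M-V/def2-TZVP//B3LYP-D3(BJ)/def2-SVP in the gas phase that comes to 45.3 kcal/mol.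

Free energy is next, and the harmonic treatment at the gas-phase standard state of the pressure scale gives a barrier in free energy (harmonic, 1 atm) above the reactant at its lowest located minimum at ωB97M-V/def2-TZVP//B3LYP-D3(BJ)/def2-SVP in the gas phase that comes to 45.2 kcal/mol. The treatment of low modes is the next choice, and with it the step has a barrier in free energy (low modes after Grimme, 1 atm) above the reactant at its lowest located minimum at ωB97M-V/def2-TZVP//B3LYP-D3(BJ)/def2-SVP in the gas phase that comes to 45.0 kcal/mol.

The standard state remains. On the concentration scale, the harmonic treatment gives a barrier in free energy (harmonic, 1 M) above the reactant at its lowest located minimum at ωB97M-V/def2-TZVP//B3LYP-D3(BJ)/def2-SVP in the gas phase that comes to 45.2 kcal/mol. The low-mode treatment on that scale gives a barrier in free energy (low modes after Grimme, 1 M) above the reactant at its lowest located minimum at ωB97M-V/def2-TZVP//B3LYP-D3(BJ)/def2-SVP in the gas phase that comes to 45.0 kcal/mol.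

The step starts from one molecule, so there are no two partners to count from. A separate starting point is the end of the path itself, and from there the step has a barrier in electronic energy above the minimum at the reactant end of the path at ωB97M-V/def2-TZVP//B3LYP-D3(BJ)/def2-SVP in the gas phase that comes to 47.7 kcal/mol.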